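Which groups sit on the reacting atoms of `C[Si](C)(C)C[C:4]([C-:9](C#N)[N+:6](C)=[CH2:8])=[O:2]>>C[Si](C)(C)C[C:4]1=[C:9](C#N)[N:6](C)[CH2:8][O:2]1`? On the left side, C9 bears the cyano group and the formal negative charge, and its other two neighbours are N6 and C4. N6 bears a methyl group and the formal positive charge, and it is double-bonded to C8, a methylene end with two hydrogens. C4 is a carbonyl carbon, double-bonded to O2, and its remaining substituent is a methylene group carrying the trimethylsilyl group.

Which atoms can meet? Five atoms run in a chain: O2, C4, C9, N6, C8. Its two ends are the carbonyl oxygen and the methylene carbon, and each end is double-bonded to its neighbour in the chain. A bond between the two ends closes a ring, so the step needs no partner: one molecule goes in and one molecule comes out.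

What does the closure do to the rest of the chain? C8-O2 forms. N6-C8 drops to a single bond. C4-O2 drops to a single bond. C9-C4 rises to a double bond. As drawn, one bond forms and none breaks.

What stands on the right side? The drawn product holds a five-membered ring of one oxygen, one nitrogen and three carbons. It carries no formal charge: N6 is a neutral ring nitrogen with its methyl group, and C9 is a ring carbon with its cyano group. The methylene group with the trimethylsilyl group stays on C4.

How high is the barrier to this ring closure? No structure was relaxed in a solvent: each number there rests on single points at the gas-phase geometries and is set against the gas phase; energies are electronic, at B3LYP-D3(BJ)/def2-SVP, the barrier counted from the minimum at the reactant end of the path; 0.5 kcal/mol or less counts as about the same. In the calculation, the ring closure has a barrier of 9.1 kcal/mol in the gas phase.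

The conductor-like model raises the barrier by 0.5 kcal/mol in acetonitrile and raises it by 0.2 kcal/mol in toluene: both count as about the same as in the gas phase. SMD lowers the barrier by 0.2 kcal/mol in acetonitrile and lowers it by 0.2 kcal/mol in toluene: both count as about the same as in the gas phase. The two continuum models part most for acetonitrile: SMD gives a barrier 0.7 kcal/mol lower than the conductor-like model.

The charges are IAO charges. The labelled atoms are the carbonyl oxygen O2, the carbonyl carbon C4, the cyano-bearing carbon C9, the nitrogen N6 and the methylene carbon C8; at them C8-O2 forms, C9-C4 rises to a double bond, N6-C8 drops to a single bond and C4-O2 drops to a single bond. At the transition state the labelled atoms bear 0.21 e less charge, signs aside, than at the reactant end of the path. In every 100 steps computed alike whose labelled atoms bear over 0.10 e less charge, signs aside, at the transition state, acetonitrile in the conductor-like model lowers the barrier in 31, raises it in 34 and leaves it about the same in 35: this step belongs to the 35 with about the same barrier; in SMD acetonitrile leaves this step's barrier about the same.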